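Begin with what the drawing puts at the reacting atoms: a methyl group at one end of an open carbon chain, a methylene end at the other, and a benzene ring with a para chlorine attached to the chain between them: `Clc1ccc([C:8](=[CH:6]/[CH:3]=[CH2:11])/[CH:5]=[CH:7]\[CH3:1])cc1>>Clc1ccc([C:8](/[CH:6]=[CH:3]\[CH3:11])=[CH:5]/[CH:7]=[CH2:1])cc1`. The step drawn here, read from left to right, is a [1,7]-sigmatropic hydrogen shift.

What is the reactant? It is an open triene with one chlorophenyl substituent. Count along the chain from the methyl carbon: C1, C7, C5, C8, C6, C3, C11, seven carbons in a row. C1 bears three hydrogens, H1 among them, and is bonded to C7. C7 and C5 each bear one hydrogen and share a double bond. C8 bears the chlorophenyl ring and no hydrogen; it is joined by a single bond to C5 and by a double bond to C6. C6 and C3 each bear one hydrogen and share a single bond, and C3 is double-bonded to C11, which bears two hydrogens.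

Which bonds change? At the ends of the chain, the H1-C1 bond breaks and the H1-C11 bond forms. Along the chain, all six carbon-carbon bonds change their order. C1-C7 rises to a double bond, C5-C8 rises to a double bond, and C6-C3 rises to a double bond. C7-C5 drops to a single bond, C8-C6 drops to a single bond, and C3-C11 drops to a single bond. What is new in the product? C11 is now the methyl carbon, holding the former H1, and C1 is the methylene end. Strip the labels and the product is the same molecule as the reactant.

Electronic energies in the gas phase, barriers from the reactant at its lowest located minimum; both levels on geometries from B3LYP-D3(BJ)/def2-SVP. At B3LYP/def2-SVP this step's barrier is 21.7 kcal/mol, at B3LYP-D3(BJ)/def2-SVP 20.8 kcal/mol: a move by -0.9 kcal/mol. The 151 steps of its class computed alike show -2.3 kcal/mol in the median for that change, eight of ten between -5.0 kcal/mol and -0.9 kcal/mol: this step lies at the upper edge of that span. Add the class's median to a barrier at B3LYP/def2-SVP: in eight of ten or more of these steps the sum lay within 2.7 kcal/mol of the barrier at B3LYP-D3(BJ)/def2-SVP; on a next step of the class allow for as much. Held against this step: the sum, 19.4 kcal/mol, lies 1.4 kcal/mol from the barrier at B3LYP-D3(BJ)/def2-SVP, 20.8 kcal/mol: inside the allowance.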